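How high is the climb in this step, and how long are the two changing bonds at its transition state?

Begin with what the forecaster could see, and what not. It saw the structures and the two bonds that change, and it saw no number of the calculation. The reaction as drawn is `C([N:1](Cc1sc2c(cc(-c3cc4ccccc4cc3)cc2)c1)CCC(O)=O)CC[CH2:5][Br:2]>>c12cc(-c3ccc4sc(cc4c3)C[N+:1]3(CCC(=O)O)CCC[CH2:5]3)ccc2cccc1.[Br-:2]`. The step is a displacement of bromide by an amine of the same chain, which closes a ring. N1 carries three carbon groups: a carboxylic acid arm, a methylene bound to a benzothiophene that bears a naphthyl group, and the four-carbon chain that carries Br2 on C5. N1-C5 forms and C5-Br2 breaks. The product holds a five-membered ring with a positively charged nitrogen, and a bromide ion stands beside it.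

The forecaster expected the lone pair of N1 to attack C5 from the back side. It reasoned that charge would separate in this step. It expected only the attraction between the nascent ammonium centre and the departing bromide to stabilize the transition state. The forecaster thought this would make the barrier substantial. It argued that a good nitrogen donor and a good leaving group should lower the barrier. The forecaster thought the benzothiophene and naphthalene system could help to disperse charge. It judged that few rotors would freeze on closing the ring. The forecaster thought the carboxylic acid arm might offer some further stabilization. It expected the acid arm and the arylmethyl group to reduce the nucleophilicity of the nitrogen slightly. The forecaster pictured the carbon-bromine bond stretched beyond its normal length. It expected the new bond to remain longer than a finished one. The forecaster concluded with one figure for the barrier and one length for each changing bond.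

Now the calculation. The source of both energies and geometries is a neural network potential named OrbMol v2. The zero is the reactant-side minimum, in gas-phase free energy (1 atm, 298 K, Grimme's treatment of low modes), unless said otherwise.

This step has a 26.7 kcal/mol barrier. The blind forecast of 21.0 kcal/mol for the barrier lies 5.7 kcal/mol under the calculated value. For the step as a whole there is a reaction energy that comes to 9.4 kcal/mol between the two end minima, the products lying together as an ion pair. The barrier belongs to a single initial conformer.

Next, the bonds themselves. The Wiberg bond orders were computed with GFN2-xTB. The two changing bonds stand as N1-C5 with a bond order of 0.33 at the transition state and C5-Br2 with a bond order of 0.53.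

The finished ring has N1-C5 of length 1.53 Å at the product end. Against that stands N1-C5 at 2.06 Å at the saddle. The forecast of 2.03 Å for N1-C5 is 0.03 Å shorter than the calculated value.

On the bromine side, the computed structure has C5-Br2 measuring 1.95 Å at the reactant end. Beside it comes C5-Br2 at 2.53 Å at the saddle point. The forecast of 2.55 Å for C5-Br2 is 0.02 Å longer than the calculated value. The potential stands in for ωB97M-V with def2-TZVPD. The uphill reaction energy belongs to the gas phase. A polar solvent stabilises the ammonium and bromide ions, and there such a ring closure runs downhill.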